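Methoxymethyl member: `C1C[N+:5]([O-:9])=[CH:4]C1.COC[C:3]#[N:7]>>COC[C:3]1=[N:7][C@H:4]2CCC[N:5]2[O:9]1`. Propyl member: `C1C[N+:5]([O-:9])=[CH:4]C1.CCC[C:3]#[N:7]>>CCC[C:3]1=[N:7][C@@H:4]2CCC[N:5]2[O:9]1`. The pair shown is made of two reactions of a single class: each time, from left to right as drawn, a 1,3-dipolar cycloaddition of a nitrone to a cyano group.

The group on C3 is the single change: methoxymethyl in the methoxymethyl member, propyl in the propyl member. Counting outward from C3, both groups start with a methylene; the next chain atom is an ether oxygen in the methoxymethyl group and a methylene carbon in the propyl group. The left-hand side of each member has two separate molecules. One is the same cyclic nitrone in both: a five-membered ring with a double bond C4-N5, a positive formal charge on N5, and O9 on N5 with a negative formal charge. The other carries the cyano group, C3 triple-bonded to N7. The right-hand side is one bicyclic molecule. It has two bonds that the left-hand side lacks, C4-N7 and O9-C3, and these close a new five-membered ring of C3, N7, C4, N5 and O9, fused to the nitrone's ring at C4-N5. No bond is gone outright: C4-N5 drops to a single bond, N7-C3 is drawn double, and the formal charges on N5 and O9 are gone. On each side the group sits directly on C3, an atom whose bonds change: on the cyano carbon at the left, on the ring carbon double-bonded to N7 at the right.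

Lower means more negative or less positive, and a lower member is named only where the two differ by more than 1.0 kcal/mol; both reaction energies are defined alike: the difference between the separate, relaxed molecules of the two sides, with the left-hand side subtracted; the four numbers rest on the structures optimised at B3LYP-D3(BJ)/def2-SVP; the reaction energies compared are electronic ones, for the gas phase. The methoxymethyl member has a reaction energy of -28.1 kcal/mol at B3LYP-D3(BJ)/def2-SVP, the propyl member one of -26.6 kcal/mol: a difference of 1.5 kcal/mol, and the methoxymethyl member lies lower. Taken at ωB97M-V/def2-TZVP, the reaction energy is -29.1 kcal/mol in the methoxymethyl member's case and -28.0 kcal/mol in the propyl member's; the difference comes to 1.1 kcal/mol, and the lower value belongs to the methoxymethyl member. The difference, the propyl member's reaction energy less the methoxymethyl member's, is what a formal exchange would cost or give: the propyl member's reaction forwards together with the methoxymethyl member's backwards. The methoxymethyl member's reaction energy shifts by -1.0 kcal/mol between B3LYP-D3(BJ)/def2-SVP and ωB97M-V/def2-TZVP; the propyl member's shifts by -1.4 kcal/mol; that takes the difference from +1.5 kcal/mol to +1.1 kcal/mol: a change of 0.4 kcal/mol. In this class, where 48 pairs of 43 reactions are counted, a pair's difference changes by a median of 1.0 kcal/mol, against 1.4 kcal/mol for a reaction energy alone, both as sizes; in eight pairs out of ten the change is 1.6 kcal/mol or less; a lower member can be named at B3LYP-D3(BJ)/def2-SVP in 27 pairs: at ωB97M-V/def2-TZVP the same member is lower in 25, the other in none, and the call is too close in 2; this pair was itself counted for the class. If a further pair from the class is to be judged, take the difference at ωB97M-V/def2-TZVP to be its value at B3LYP-D3(BJ)/def2-SVP: within 1.6 kcal/mol of that value eight times out of ten; the lower member stays the lower in 25 of 27 pairs that can be ranked; a difference changes by 1.0 kcal/mol in the median, a reaction energy on its own shifts by 1.4 kcal/mol: more, though not twice as much; the accuracy of either level is not what these counts test. Carried over unchanged, this pair's difference would be off by 0.4 kcal/mol, within the 1.6 kcal/mol allowed; the methoxymethyl member stays the lower member, at B3LYP-D3(BJ)/def2-SVP and at ωB97M-V/def2-TZVP.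

How often such an estimate holds was counted on some computed cases of the class; for further cases it may hold less often.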